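In `COc1ccc([CH:4]=[N+:8]=[N-:6])cc1.Br[C:5]#[CH:1]>>COc1ccc([C@@H:4]2[N:8]=[N:6][CH:1]=[C:5]2Br)cc1`, the bonds to be made are C4-C5 and N6-C1, and no drawn bond is broken outright.

The step drawn here, read from left to right, is a 1,3-dipolar cycloaddition of a diazo compound to an alkyne.

What are the two molecules? The diazo compound `COc1ccc([CH:4]=[N+:8]=[N-:6])cc1` has a benzene ring with a methoxy group para to C4. C4 bears that ring and one hydrogen, and a double bond joins it to N8. N8 carries the formal positive charge and is double-bonded to the terminal nitrogen N6, which carries the formal negative charge. The alkyne `[CH:1]#[C:5]Br` has a triple bond between C5 and C1. C5 bears the bromine, and C1 bears a hydrogen.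

Which ends of the two molecules meet? C4 is joined to C5, the carbon with the bromine. The terminal nitrogen N6 is joined to C1, the carbon with the hydrogen. At the saddle point the reacting atoms C4, N8, N6, C1 and C5 form a ring of five atoms.

What becomes of the multiple bonds already drawn? C4-N8 drops to a single bond. C5-C1 drops to a double bond. The bond between N8 and N6 is drawn double on both sides of the arrow. The methoxy group and the benzene ring take part in none of the drawn changes.

What is new in the product? The molecule `COc1ccc([C@@H:4]2[N:8]=[N:6][CH:1]=[C:5]2Br)cc1` holds a new five-membered ring of three carbons and two nitrogens, and N8 and N6 carry no formal charge. C4 is now a stereocentre, drawn with one configuration, and bears its hydrogen, the benzene ring, N8 and C5. C5 bears the bromine on a ring double bond to C1.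

B3LYP-D3(BJ)/def2-SVP, gas phase, for energies, geometries and harmonic frequencies alike; in this class two molecules meet at the saddle point, and both barriers count from the separated molecules.

Zero-point energy is what a molecule's vibrations keep at absolute zero; a barrier takes in its change from starting point to saddle point.

10.1 kcal/mol in electronic energy, 10.8 kcal/mol with zero-point energy: a correction of +0.7 kcal/mol.

In the 227 reactions counted for this class the median correction is +0.8 kcal/mol, four in five from +0.5 kcal/mol to +1.2 kcal/mol.

A margin of 0.4 kcal/mol around the electronic barrier plus 0.8 kcal/mol took in at least four in five of these reactions: keep it for a further reaction.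

This reaction's own sum, 10.9 kcal/mol, misses the computed 10.8 kcal/mol by 0.1 kcal/mol: inside the margin.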